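The forecaster could see the drawn structures, the list of bonds that change, the level and the medium; no energy, length or bond order of the calculation was at hand. The reactant is `[H]/N=C/OC(C)(C)C#N`, written with labels as `[H]/[N:2]=[CH:7]/[O:5][C:3](C)(C#N)[CH3:4]`. In it O5 joins the imidate carbon C7 to C3, a carbon that carries two methyl groups and a cyano group. One of the methyl groups is C4, which bears H4. At the other side of C7 stands the imine nitrogen N2. The products are the alkene `[CH2:4]=[C:3](C)C#N` and the amide `[NH2:2][CH:7]=[O:5]`. Reading one side against the other gives the changes. N2-H4 forms. C4-H4 breaks and C3-O5 breaks. C3-C4 rises to a double bond, C7-O5 rises to a double bond, and N2-C7 drops to a single bond. The reacting atoms N2, C7, O5, C3, C4 and H4 form a ring of six atoms at the transition state.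

From these structures the forecaster reasoned toward a barrier. It reasoned that a tertiary C3 should let the bond to O5 stretch easily, because C3 would take on some positive charge on the way. The cyano group on C3 was expected to oppose that charge and to keep the barrier from being low. The forecaster thought that the nitrogen should accept the hydrogen more readily than an ester oxygen would. Weighing these effects, the forecaster expected a barrier in the range that it judged typical of cyclic eliminations through such a ring.

For the geometry the forecaster pictured an uneven transition state. The carbon-oxygen bond was expected to be far along toward breaking, while the hydrogen should stand roughly midway between C4 and N2. The forecaster inferred a strongly stretched C3-O5 and a moderately stretched C4-H4. With the heavy-atom bond advanced, the hydrogen midway and the new double bonds unfinished, the forecaster concluded that the transition state would lie centrally between reactant and products.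

The calculation starts with the course of the path: the path runs in one stage. The geometry of the hydrogen transfer comes next. The optimised reactant has a C4-H4 distance of 1.10 Å at the reactant end of the path, and the saddle point has a C4-H4 distance of 1.30 Å at the transition state. On this length, the forecast of 1.36 Å for C4-H4 is 0.06 Å longer than the calculated value and counts as a hit. The receiving side of the transfer shows an N2-H4 distance of 1.40 Å, set against an N2-H4 distance of 1.02 Å at the product end of the path. The carbon-oxygen bond is the other one that breaks. It starts from a C3-O5 distance of 1.45 Å at the reactant end of the path and reaches a C3-O5 distance of 1.98 Å at the transition state. The forecast of 2.08 Å for C3-O5 is 0.10 Å longer than the calculated value and counts as a hit.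

Lengths of different kinds of bond are awkward to set side by side, and bond orders give a common scale. A word on definitions is needed here: the charges are IAO charges and the bond orders are of Wiberg's kind, in the IAO basis, at B3LYP-D3(BJ)/def2-SVP. On that scale the bond order of C4-H4 at the transition state, 0.50, is larger than that of C3-O5, 0.37. The new bond to nitrogen appears as N2-H4 with a bond order of 0.38 at the transition state. The three bonds of the ring that only change their order stand as C3-C4 with a bond order of 1.28, C7-O5 with a bond order of 1.40 and N2-C7 with a bond order of 1.55. Counted as shares of the whole change, N2-H4 has made 41% of its change in bond order, and C4-H4 has made 47% of its change in bond order. For the bond to oxygen, C3-O5 has made 58% of its change in bond order. Over the set, the three forming and breaking bonds have made 49% of their change in bond order on average, and the analysis assigns a synchronicity of 0.90 at the transition state. As to where the saddle point lies along the path, the blind forecast that the transition state would be central holds: the saddle point is central.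

The energies remain, and they need a convention: unless something else is named, an energy here is an electronic energy at ωB97M-V/def2-TZVP on geometries from B3LYP-D3(BJ)/def2-SVP in the gas phase, and a barrier is counted from the minimum at the reactant end of the path. The two ends of the path are separated by a reaction energy of -3.9 kcal/mol in electronic energy between the minima at the two ends of the path at ωB97M-V/def2-TZVP//B3LYP-D3(BJ)/def2-SVP in the gas phase. For the height of the saddle point the geometry level itself yields a barrier in electronic energy above the minimum at the reactant end of the path at B3LYP-D3(BJ)/def2-SVP in the gas phase that comes to 36.9 kcal/mol. A second functional on the same geometries gives a barrier in electronic energy above the minimum at the reactant end of the path at M06-2X/def2-TZVP//B3LYP-D3(BJ)/def2-SVP in the gas phase that comes to 46.1 kcal/mol. The reference level of this text returns a barrier in electronic energy above the minimum at the reactant end of the path at ωB97M-V/def2-TZVP//B3LYP-D3(BJ)/def2-SVP in the gas phase that comes to 44.2 kcal/mol. Against that value, the blind forecast of 42.0 kcal/mol for the barrier in electronic energy above the minimum at the reactant end of the path at ωB97M-V/def2-TZVP//B3LYP-D3(BJ)/def2-SVP in the gas phase lies 2.2 kcal/mol under the calculated value.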